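`COC(=O)[C:5]1=[C:10](c2cc(F)cc(F)c2)[O:6][C:2](=[O:1])[C:3]1=[O:7]`

Groups at the reacting atoms, straight off the drawing: C10 carries an aryl ring with two fluorine atoms, both meta to the point of attachment, and its neighbour C5 carries a methyl ester group. The step as drawn: `COC(=O)[C:5]1=[C:10](c2cc(F)cc(F)c2)[O:6][C:2](=[O:1])[C:3]1=[O:7]>>COC(=O)[C:5]([C:10](c1cc(F)cc(F)c1)=[O:6])=[C:3]=[O:7].[C-:2]#[O+:1]`. As drawn, from left to right, this step is a loss of carbon monoxide from a furan-2,3-dione to an alpha-oxoketene.

The reactant `COC(=O)[C:5]1=[C:10](c2cc(F)cc(F)c2)[O:6][C:2](=[O:1])[C:3]1=[O:7]` holds a five-membered ring. Going round it: C5, C10, O6, C2, C3, and back to C5, with a double bond between C5 and C10. O6 is the only oxygen in the ring. C2 is a carbonyl carbon bound to O6, with O1 as its carbonyl oxygen. C3 is a ketone carbon between C2 and C5, with O7 as its carbonyl oxygen.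

Two bonds break: O6-C2 and C2-C3. Both belong to C2, so the ring opens and C2 keeps O1 as its sole partner. The product side has two molecules. One is carbon monoxide, `[C-:2]#[O+:1]`, made of C2 and O1 and drawn with a triple bond, a formal negative charge on C2 and a formal positive charge on O1. The other, `COC(=O)[C:5](=[C:3]=[O:7])[C:10](=[O:6])c1cc(F)cc(F)c1`, is an open chain built around C5, which is bonded to the ester group, C10 and C3. O6-C10 rises to a double bond, and C10 is now a ketone carbon between the aryl ring and C5. C5-C10 drops to a single bond. C3-C5 rises to a double bond, and C3, double-bonded to both C5 and O7, is the ketene carbon. No new bond joins two atoms that were apart in the reactant.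

Only the level of the energy changes: the geometries are those of B3LYP-D3(BJ)/def2-SVP; by reaction energy is meant the difference between the separate, relaxed molecules of the two sides; electronic energies in the gas phase are used throughout. This step's reaction energy is 20.9 kcal/mol at B3LYP-D3(BJ)/def2-SVP and 11.0 kcal/mol at ωB97M-V/def2-TZVP; the shift is -9.9 kcal/mol. In this class, with 350 steps counted, the median shift is -8.0 kcal/mol and eight of ten fall between -8.7 kcal/mol and -6.3 kcal/mol; among those counted, this step lies under that span. On a further step of the class, the class's rule gives its reaction energy at ωB97M-V/def2-TZVP as the one at B3LYP-D3(BJ)/def2-SVP less 8.0 kcal/mol, give or take 1.7 kcal/mol (how far the span above reaches from its median); the margin is on the shift between the two levels alone, not on how accurate either level is. For this step the rule yields 20.9 kcal/mol less 8.0 kcal/mol, that is 12.9 kcal/mol; the calculation at ωB97M-V/def2-TZVP has 11.0 kcal/mol, a gap of 1.9 kcal/mol, outside the margin.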